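The first thought on seeing the structures is of a swap of partners: `N[C:6](=O)[CH3:7].N[OH:3]>>[CH4:7].N[O:3][C:6](N)=O`. Partner A is `N[OH:3]`, which bears H3 and O3, and partner B is `[CH3:7][C:6](N)=O`, which bears C6 and C7. On the left, C6 carries the methyl carbon C7, the amino group and the carbonyl oxygen. On the right, C6 carries O3 in place of C7, and O3 keeps its own amino group. C7 leaves with H3 as methane. Two bonds form, C7-H3 and C6-O3, and two break, O3-H3 and C7-C6.

The forecaster pictured O3 adding to C6 and H3 passing across to C7 in one exchange. It reasoned that breaking the strong single bonds C7-C6 and O3-H3 would cost dearly until the new bonds could pay back. The forecaster argued that handing a hydrogen to C7 in a four-membered arrangement would be costly because C7 would be a poor base. The carbonyl at C6 might give some help, and the amino group on O3 might help too. The forecaster judged the methyl carbon a bad leaving group all the same. It expected a barrier of the kind that belongs to four-center exchanges of single bonds. The forecaster pictured C7-C6 stretched past a normal single bond but not severed. H3 should be roughly shared between O3 and C7, with the forming C7-H3 bond still long. It reasoned that a costly step with a roughly balanced energy change should have its transition state near the middle of the path. The forecaster concluded that the geometry would be central.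

Now for what a chemist wants to know first, the height of the climb. Unless something else is named, an energy here is an electronic energy at ωB97M-V/def2-TZVP on geometries from B3LYP-D3(BJ)/def2-SVP in the gas phase, and a barrier is counted from the separated molecules. On that footing, with the saddle point and the minima on both sides kept as optimised at B3LYP-D3(BJ)/def2-SVP, the barrier in electronic energy above the separated molecules in the gas phase comes to 64.1 kcal/mol at B3LYP-D3(BJ)/def2-SVP, 75.5 kcal/mol at M06-2X/def2-TZVP and 74.4 kcal/mol at ωB97M-V/def2-TZVP. The blind forecast of 62.0 kcal/mol for the barrier in electronic energy above the separated molecules at ωB97M-V/def2-TZVP//B3LYP-D3(BJ)/def2-SVP in the gas phase was 12.4 kcal/mol too low. As for the course of the reaction, the path runs in one stage.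

Next comes the geometry of the saddle point, bond by bond. The carbon-carbon bond that has to go starts with a C7-C6 distance of 1.52 Å at the reactant end of the path. The optimised saddle point has a C7-C6 distance of 2.09 Å at the transition state. The forecast of 2.08 Å for C7-C6 was 0.01 Å too short, which counts as a hit.

Now the hydrogen in transit. The methane side offers a C7-H3 distance of 1.10 Å at the product end of the path. At the saddle point, the same pair of atoms shows a C7-H3 distance of 1.32 Å at the transition state. The forecast of 1.48 Å for C7-H3 was 0.16 Å too long. On the oxygen side of that hydrogen, the starting molecule has an O3-H3 distance of 0.98 Å at the reactant end of the path, and the saddle point has an O3-H3 distance of 1.32 Å at the transition state. The remaining bond, the one between oxygen and carbon, shows a C6-O3 distance of 2.06 Å, and then comes a C6-O3 distance of 1.38 Å at the product end of the path.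

Distances tell only part of the story, so the electrons come next. The charges are IAO charges and the bond orders are of Wiberg's kind, in the IAO basis, at B3LYP-D3(BJ)/def2-SVP. The carbonyl carbon shows a charge of 0.44 e on C6 at the reactant end of the path beside a charge of 0.54 e on C6 at the transition state. The methyl carbon shows a charge of -0.45 e on C7 at the reactant end of the path beside a charge of -0.58 e on C7 at the transition state. Between the two molecules, partner A has taken up 0.08 e of charge at the transition state, and partner B has given up 0.08 e of charge at the transition state.

Then the bonds themselves, starting with the two that form. The bond order of C6-O3 at the transition state, 0.27, is smaller than that of C7-H3, 0.44. For the two that break, the bond order of O3-H3 at the transition state, 0.31, and that of C7-C6, 0.32, are about the same. Put as progress, C7-H3 has covered 46% of the way to its product bond order at the transition state, and C6-O3 has covered 28% of the way to its product bond order. On the breaking side, O3-H3 has covered 62% of the way to its product bond order, and C7-C6 has covered 67% of the way to its product bond order. Over the whole set of atoms, the four forming and breaking bonds have made 51% of their change in bond order on average, and the structure has a synchronicity of 0.82 at the transition state. The blind forecast that the transition state would be central holds: the transition state is central.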